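I begin with what the forecaster could see. It had the two drawn structures, the list of bonds that change, the method and the medium. It had no energy, no length, no bond order. I put myself in the same seat and read the structures.

The reactant is `C[C:4]1=[CH:5][CH:3](N)[N:7]=[N:1]1`. It is a ring of five atoms as drawn. C3 carries the amino group and is the only saturated carbon of that ring. C4 carries the methyl group. N7 and N1 sit side by side, joined by a double bond. The product is `C[C:4](=[N+:1]=[N-:7])/[CH:5]=[CH:3]/N`, an open chain that ends in a diazo group. What must happen, then? C3-N7 breaks. That is the only bond that is cut, and no bond forms. C3-C5 rises to a double bond. C4-C5 drops to a single bond. C4-N1 rises to a double bond. No hydrogen moves. I commit to that: one cut, and the rest is a shift of bond orders around the five reacting atoms.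

Now the forecast. The forecaster pictured a single stretching of the breaking bond with the other bonds adjusting around the ring. The forecaster reasoned that the lone pair of the amino group could feed into the weakening bond and into the growing carbon-carbon double bond. It reasoned that this should stabilise both the product and the transition state. The forecaster thought the methyl group would change little. On the barrier, it expected the amino group to bring the opening below what it thought usual for rings of this kind. On the geometry, it expected a long, partly broken bond at the saddle point. On the position, it expected a transition state midway along the path, central.

Now the calculation, one thing at a time. I start with the bond that is cut. The optimised structures have C3-N7 at 1.49 Å at the reactant end of the path and C3-N7 at 2.29 Å at the transition state. On this distance, the forecast of 2.10 Å for C3-N7 was 0.19 Å too short.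

How far has the bonding come at that point? A convention is needed here: by bond order is meant the Wiberg bond order in the IAO basis, by charge the IAO charge, at B3LYP-D3(BJ)/def2-SVP. At the saddle point I find C3-N7 with a bond order of 0.36 at the transition state. Around the ring stand C3-C5 with a bond order of 1.35, C4-C5 with a bond order of 1.45 and C4-N1 with a bond order of 1.20. The two nitrogen atoms show N7-N1 with a bond order of 2.05. As for the course of it all, along the path the bonds change in one stage. For the breaking bond, C3-N7 has made 67% of its change in bond order at the transition state. The blind forecast that the transition state would be central does not hold: the saddle point is late.

What do the charges at the two ends of the cut bond do? For the nitrogen, the analysis has N7 with a charge of -0.15 e at the reactant end of the path and N7 with a charge of -0.19 e at the transition state. For the carbon, it has C3 with a charge of 0.07 e at the reactant end of the path and C3 with a charge of -0.05 e at the transition state.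

Now energies. The convention comes in at this point: barriers are counted from the minimum at the reactant end of the path; unless something else is named they are given in electronic energy, in the gas phase, at ωB97M-V/def2-TZVP//B3LYP-D3(BJ)/def2-SVP. I look at the far end of the path. The opening has a reaction energy in electronic energy between the minima at the two ends of the path at ωB97M-V/def2-TZVP//B3LYP-D3(BJ)/def2-SVP in the gas phase that comes to 15.2 kcal/mol. Then the climb. The method of the geometries itself yields a 25.9 kcal/mol barrier in electronic energy above the minimum at the reactant end of the path at B3LYP-D3(BJ)/def2-SVP in the gas phase. A second functional on the same structures yields a 35.4 kcal/mol barrier in electronic energy above the minimum at the reactant end of the path at M06-2X/def2-TZVP//B3LYP-D3(BJ)/def2-SVP in the gas phase. The value I keep is a 36.3 kcal/mol barrier in electronic energy above the minimum at the reactant end of the path at ωB97M-V/def2-TZVP//B3LYP-D3(BJ)/def2-SVP in the gas phase. Set against that value, the blind forecast of 26.0 kcal/mol for the barrier in electronic energy above the minimum at the reactant end of the path at ωB97M-V/def2-TZVP//B3LYP-D3(BJ)/def2-SVP in the gas phase was 10.3 kcal/mol too low.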